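On seeing `Clc1cccc(/[CH:6]=[S+:8]/[O-:7])c1.CS[CH:2]=[CH2:5]>>CS[C@@H:2]1[O:7][S:8][C@H:6](c2cccc(Cl)c2)[CH2:5]1`, the forecaster thought of the methylthio group on C2 as a strong donor. That group should push electron density onto the terminal carbon C5, and it should leave C2 as the site best able to carry positive charge.

The step drawn here, read from left to right, is a 1,3-dipolar cycloaddition of a sulfine (a thiocarbonyl oxide) to an alkene.

Partner A is `[O-:7]/[S+:8]=[CH:6]/c1cccc(Cl)c1`, which bears C6, O7 and S8, and partner B is `[CH2:5]=[CH:2]SC`, which bears C2 and C5.

What must change in the drawing? As drawn, S8 stands between C6 and O7, with a formal positive charge on S8 and a formal negative charge on O7. C6 carries the chlorophenyl ring, and C2 carries the methylthio group. The new bonds C6-C5 and O7-C2 form, and they close a five-membered ring of C2, O7, S8, C6 and C5. C6-S8 drops to a single bond, and C5-C2 drops to a single bond too.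

Which end should meet which, and how soon? The forecaster judged C6 the electrophilic end of the chain because of the sulfur-oxide unit and the chlorophenyl ring on it. It reasoned that C5 would reach toward C6 first and that O7 would close onto C2 later. C6-C5 was expected to be clearly the shorter of the two distances at the transition state.

How far along should the saddle point lie? The forecaster concluded that both forming bonds would still be long there and that the ring would be far from closed. The forecaster inferred an early transition state from this.

How high should the climb be? The forecaster reasoned that electron-rich alkenes react readily with sulfines and that the electronic barrier should be modest. The forecaster expected the joining of two molecules to add an entropy term at room temperature. That term should raise the free-energy barrier.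

Now to the calculation. The saddle point between the two sides has a single imaginary frequency of 444i cm-1. Along the path the bonds change in one stage.

Take the carbon-carbon contact. The optimised structure has C6-C5 measuring 2.01 Å at the transition state. The forecast of 2.25 Å for C6-C5 was 0.24 Å too long.

The carbon-oxygen contact is the next question. The same structure holds O7-C2 measuring 2.52 Å. The forecast of 2.50 Å for O7-C2 was 0.02 Å too short, which counts as a hit.

Where do these two distances end up? The closed ring has C6-C5 measuring 1.56 Å at the product end of the path and O7-C2 measuring 1.41 Å.

How far have the bonds come at the saddle point? By bond order is meant the Wiberg bond order in the IAO basis, by charge the IAO charge, at B3LYP-D3(BJ)/def2-SVP. On that measure the structure has C6-C5 with a bond order of 0.52 at the transition state and O7-C2 with a bond order of 0.20. Elsewhere among the reacting atoms it has C6-S8 with a bond order of 1.18, C5-C2 with a bond order of 1.42 and O7-S8 with a bond order of 1.14. C6-C5 has made 51% of its change in bond order, and O7-C2 has made 20% of its change in bond order. On average the two forming bonds stand at 36% of their change in bond order. The blind forecast that the transition state would be early holds: the saddle point is early.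

How is the motion shared across the saddle point? C6-C5 makes up 93% of the stretching of the two forming bonds in the imaginary mode, and O7-C2 makes up 7% of the stretching of the two forming bonds in the imaginary mode.

How much charge has crossed between the two molecules by then? Partner B has given up 0.23 e of charge at the transition state, and partner A has taken up 0.23 e of charge at the transition state.

Which pair of frontier orbitals lies closer? The gap from the HOMO of partner A to the LUMO of partner B at B3LYP-D3(BJ)/def2-SVP, 6.5 eV, is larger than the gap from the HOMO of partner B to the LUMO of partner A at B3LYP-D3(BJ)/def2-SVP, 3.0 eV.

Now the energies. Unless something else is named, an energy here is a free energy (low modes after Grimme, 1 atm) at ωB97M-V/def2-TZVP on geometries from B3LYP-D3(BJ)/def2-SVP in the gas phase, and a barrier is counted from the separated molecules.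

What does it cost to bend the two molecules into their saddle-point shapes? The electronic distortion energy of partner B at B3LYP-D3(BJ)/def2-SVP in the gas phase, 10.0 kcal/mol, is smaller than that of partner A, 15.9 kcal/mol. Against this stands an electronic interaction energy of -27.3 kcal/mol between the two distorted partners at the transition state at B3LYP-D3(BJ)/def2-SVP in the gas phase.

What does the whole step deliver? From one side to the other comes a reaction energy of -18.0 kcal/mol in free energy (low modes after Grimme, 1 atm) between the separate, relaxed molecules of the two sides at ωB97M-V/def2-TZVP//B3LYP-D3(BJ)/def2-SVP in the gas phase.

That leaves the height of the climb. The calculation puts the step at a barrier in free energy (low modes after Grimme, 1 atm) above the separated molecules at ωB97M-V/def2-TZVP//B3LYP-D3(BJ)/def2-SVP in the gas phase that comes to 25.2 kcal/mol. The blind forecast of 23.0 kcal/mol for the barrier in free energy (low modes after Grimme, 1 atm) above the separated molecules at ωB97M-V/def2-TZVP//B3LYP-D3(BJ)/def2-SVP in the gas phase was 2.2 kcal/mol too low.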